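Let us start with what the forecaster had in front of it. It saw the structures, the bonds that change, the level and the medium, and it saw no number from the calculation. We put the same drawing on the board: `N#CC/[C:5]([CH2:9]C#N)=[O+:4]/[O-:7]>>N#CC/[C:5](=[CH:9]\C#N)[O:4][OH:7]`.

The step drawn here, read from left to right, is a 1,4-shift of a hydrogen from the syn alkyl group of a carbonyl oxide to its end oxygen.

We read the left side atom by atom. C5 carries a cyanomethyl group and a double bond to O4. O4 has the formal positive charge, and the end oxygen O7 has the formal negative one. C9 is bonded to C5, and it holds H9 and a cyano group. On the right side the former H9 stands on O7. So H9-O7 forms and H9-C9 breaks in the same step. As drawn, C9-C5 rises to a double bond and C5-O4 drops to a single bond.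

From here we follow the forecaster. The forecaster reasoned that the bent path of H9 toward O7 would keep the barrier from being very low. The forecaster thought that the cyano group on C9 would acidify H9-C9, and it reasoned that this group should stabilise a partial negative charge on C9. The same group should conjugate with the double bond of the product and should pull the transition state down. The forecaster judged that the cyanomethyl group on C5 would make O7 a slightly weaker base, and it expected a mild push the other way from that. The forecaster guessed one figure for the barrier from this balance. The forecaster pictured H9-C9 stretched at the saddle and H9-O7 still long, and it guessed a length for each. The forecaster expected the transfer to be roughly symmetric, and it concluded that the transition state should be central.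

Now we turn to the calculation. The saddle point carries a single imaginary frequency of 1456i cm-1. H9-O7 makes up 63% of the stretching of the two forming and breaking bonds in the imaginary mode, and H9-C9 makes up 37% of the stretching of the two forming and breaking bonds in the imaginary mode.

We take the carbon side now. The optimised path has H9-C9 at 1.11 Å at the reactant end of the path, and the saddle point has H9-C9 at 1.32 Å at the transition state. The forecast of 1.30 Å for H9-C9 is 0.02 Å shorter than the calculated value and counts as a hit.

Over on the oxygen side, the optimised saddle point has H9-O7 at 1.39 Å. The forecast of 1.25 Å for H9-O7 is 0.14 Å shorter than the calculated value.

Next we want the electronic picture of that same point. For this, bond orders are Wiberg bond orders in the IAO basis and charges are IAO charges, at B3LYP-D3(BJ)/def2-SVP. The migrating atom appears as H9 with a charge of 0.22 e at the reactant end of the path, and then as H9 with a charge of 0.26 e at the transition state. The saddle point shows an H9-O7 bond order of 0.35 and an H9-C9 bond order of 0.51. The heavy-atom frame of the same structure shows a C9-C5 bond order of 1.21 and a C5-O4 bond order of 1.39.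

How far have the two bonds come? H9-O7 stands at 39% of its change in bond order, and H9-C9 stands at 41% of its change in bond order. The two forming and breaking bonds have made 40% of their change in bond order on average, with a synchronicity of 0.98 at the transition state. At the transition state, H9-C9 and H9-O7 are about equally far along, and along the path the bonds change in one stage. As for the look of the saddle, the blind forecast that the transition state would be central holds: this is a central transition state.

That leaves the energies. Here energies are given in electronic energy at PBE0-D3(BJ)/def2-TZVP//B3LYP-D3(BJ)/def2-SVP in the gas phase, unless something else is named, and a barrier is counted from the reactant at its lowest located minimum. Between the two sides of the step, the calculation puts a reaction energy of -27.1 kcal/mol in electronic energy between the separate, relaxed molecules of the two sides at PBE0-D3(BJ)/def2-TZVP//B3LYP-D3(BJ)/def2-SVP in the gas phase.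

We ask next about a surrounding medium. Going from the gas phase to a conductor-like polarizable continuum model of acetonitrile at B3LYP-D3(BJ)/def2-SVP, in electronic energy, raises the barrier, counted from the reactant at its lowest located minimum, by 1.4 kcal/mol. Going from the gas phase to a conductor-like polarizable continuum model of toluene at B3LYP-D3(BJ)/def2-SVP, in electronic energy, moves the barrier, counted from the reactant at its lowest located minimum, by 0.7 kcal/mol, which counts as about the same.

Now comes the barrier itself, level by level: the barrier in electronic energy above the reactant at its lowest located minimum in the gas phase, always with the saddle point and the minima on both sides as optimised at B3LYP-D3(BJ)/def2-SVP, comes to 11.1 kcal/mol at B3LYP-D3(BJ)/def2-SVP, 13.2 kcal/mol at B3LYP/6-31G(d), 11.5 kcal/mol at ωB97M-V/def2-TZVP, 13.2 kcal/mol at ωB97X-D/6-311+G(d,p) and 10.4 kcal/mol at PBE0-D3(BJ)/def2-TZVP. The blind forecast of 15.0 kcal/mol for the barrier in electronic energy above the reactant at its lowest located minimum at PBE0-D3(BJ)/def2-TZVP//B3LYP-D3(BJ)/def2-SVP in the gas phase lies 4.6 kcal/mol over the calculated value.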